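How far does the barrier of `Cl[C:2]#[N+:9][O-:3].C=CCOC(=O)[CH:6]=[CH2:5]>>C=CCOC(=O)[C@@H:6]1[C:2](Cl)=[N:9][O:3][CH2:5]1` differ from one level of theory to the next?

Start with the bonds. Two new bonds have to be made, C2-C6 and O3-C5, and the drawing marks none as broken. On the left-hand molecule, C2 carries the chlorine and is joined to N9, and N9 is joined to O3. N9 carries the formal positive charge and O3 the formal negative one. On the other molecule, C6 holds the ester group and C5 is the methylene end of the double bond. C6-C5 drops to a single bond. C2-N9 is drawn triple on the left of the arrow and double on the right. The second carbon-carbon double bond, in the alcohol part of the ester, is drawn alike on both sides. The product holds a ring of five atoms: C6, C2, N9, O3 and C5, with the chlorine on C2.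

The step drawn here, read from left to right, is a 1,3-dipolar cycloaddition of a nitrile oxide to an alkene.

The saddle point has the reacting atoms in a ring of five atoms. It is s-trans: the carbonyl oxygen of the ester group stands on the side of its bond to C6 away from the double bond C6-C5. This saddle point and the minima on both sides were optimised at B3LYP-D3(BJ)/def2-SVP in the gas phase, and every other level here is a single point on those geometries. That leaves three questions. What does each other level do to the barrier? How high is the barrier at each level? What reaction energy does each level give?

Energies are given in electronic energy at B3LYP-D3(BJ)/def2-SVP in the gas phase, unless something else is named, and a barrier is counted from the separated molecules.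

The levels come one functional after another. In electronic energy in the gas phase, the change from B3LYP-D3(BJ)/def2-SVP to B3LYP/6-31G(d)//B3LYP-D3(BJ)/def2-SVP raises the barrier, counted from the separated molecules, by 6.8 kcal/mol. The second functional comes next: in electronic energy in the gas phase, the change from B3LYP-D3(BJ)/def2-SVP to PBE0-D3(BJ)/def2-TZVP//B3LYP-D3(BJ)/def2-SVP raises the barrier, counted from the separated molecules, by 3.4 kcal/mol.

Now the barriers themselves. With the saddle point and the minima on both sides kept as optimised at B3LYP-D3(BJ)/def2-SVP, the barrier in electronic energy above the separated molecules in the gas phase comes to 1.6 kcal/mol at B3LYP-D3(BJ)/def2-SVP, 8.4 kcal/mol at B3LYP/6-31G(d) and 5.0 kcal/mol at PBE0-D3(BJ)/def2-TZVP.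

For the same saddle point the calculation also gives a 9.7 kcal/mol barrier in electronic energy above the complex of the two partners at B3LYP-D3(BJ)/def2-SVP in the gas phase. Counted from the complex of the two partners the barrier in electronic energy at B3LYP-D3(BJ)/def2-SVP in the gas phase is 8.1 kcal/mol higher than counted from the separated molecules. The depth of the complex is no sharp number here: in a double-zeta basis close partners borrow each other's basis functions, and that lowers both the complex and the transition state by a few kcal/mol against the separated molecules.

Now the two ends of the path, product against reactants, level by level. The step has a -50.8 kcal/mol reaction energy in electronic energy between the separate, relaxed molecules of the two sides at B3LYP-D3(BJ)/def2-SVP in the gas phase. In the same order of levels comes a -49.0 kcal/mol reaction energy in electronic energy between the separate, relaxed molecules of the two sides at B3LYP/6-31G(d)//B3LYP-D3(BJ)/def2-SVP in the gas phase. The list closes with a -54.5 kcal/mol reaction energy in electronic energy between the separate, relaxed molecules of the two sides at PBE0-D3(BJ)/def2-TZVP//B3LYP-D3(BJ)/def2-SVP in the gas phase.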